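`N#CC[S@:1]([S:9][CH3:6])=[O:2]>>[CH2:6]=[S:9].N#CC[S:1][OH:2]`

`COc1ccccc1[S@@:1](=[O:2])[S:9][CH3:6]>>COc1ccccc1[S:1][OH:2].[S:9]=[CH2:6]`

One class holds both reactions shown: taken from left to right as drawn, either one is a syn elimination of a thiosulfinate over five centres, giving a thiocarbonyl compound and a sulfenic acid.

One group differs: S1 carries a cyanomethyl group in the cyanomethyl member and a 2-methoxyphenyl group in the 2-methoxyphenyl member. Left-hand side, each member: one molecule, a thiosulfinate, with S1 bonded to O2, to S9 and to the varied group, and S9 bonded to the methyl carbon C6, which holds H6. Right-hand side, each member: two molecules. One is the thiocarbonyl compound, made of C6 and S9. The other is the sulfenic acid, where S1 holds O2 and O2 holds the former H6.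

Bond changes, for both members: H6-O2 is a new bond, H6-C6 is lost and S9-S1 is lost. C6-S9 rises to a double bond, and S1-O2 drops to a single bond.

Where the varied group sits: directly on S1, an atom whose bonds change, on the left-hand side and on the right-hand side, where it belongs to the sulfenic acid. In the cyanomethyl member a methylene carbon is the atom on S1, and the cyano group stands on that carbon. In the 2-methoxyphenyl member a ring carbon is the atom on S1, and the methoxy group stands on the neighbouring ring carbon.

In the solvent model no structure is relaxed again: reactants and products stand as optimised in the gas phase; lower means more negative or less positive, and a lower member is named only where the two differ by more than 1.0 kcal/mol; neither the kind of energy nor the level changes: each number is an electronic reaction energy at B3LYP-D3(BJ)/def2-SVP; both reaction energies are defined alike: the difference between the separate, relaxed molecules of the two sides, with the left-hand side subtracted. The cyanomethyl member has a reaction energy of 19.6 kcal/mol in the gas phase, the 2-methoxyphenyl member one of 21.2 kcal/mol; the two differ by 1.6 kcal/mol, with the cyanomethyl member the lower. For the reaction energy in a conductor-like polarizable continuum model of acetonitrile the calculation returns 18.1 kcal/mol for the cyanomethyl member and 19.3 kcal/mol for the 2-methoxyphenyl member; the difference comes to 1.2 kcal/mol, and the lower value belongs to the cyanomethyl member. Run the 2-methoxyphenyl member's reaction forwards and the cyanomethyl member's backwards, on paper: the energy of that exchange is the 2-methoxyphenyl member's reaction energy less the cyanomethyl member's. As the medium changes, the cyanomethyl member's reaction energy shifts by -1.5 kcal/mol, the 2-methoxyphenyl member's by -1.9 kcal/mol; with its sign, the difference is +1.6 kcal/mol before and +1.2 kcal/mol after the change, 0.4 kcal/mol apart. The count for this class covers 64 pairs built from 51 reactions: this change of medium shifts a reaction energy by 2.3 kcal/mol and the difference within a pair by 0.5 kcal/mol, median sizes; in eight pairs out of ten the difference changes by at most 1.2 kcal/mol; 52 pairs can be ranked in the gas phase, and in the conductor-like model of acetonitrile the ranking is unchanged in 47, reversed in none and lost, as too close, in 5; that count includes this pair. Looking ahead to the next pair of this class, the difference in the gas phase serves as the estimate in the conductor-like model of acetonitrile, to within 1.2 kcal/mol eight times out of ten; of the 52 ranked pairs the ranking survives in 47; the 0.5 kcal/mol of a difference compares with 2.3 kcal/mol for a reaction energy on its own: at least double; the counts compare one setting with the other and give no verdict on the continuum model. Held against that rule, this pair's difference changes by 0.4 kcal/mol, within the rule's 1.2 kcal/mol; and the cyanomethyl member keeps the lower reaction energy from the gas phase to the conductor-like model of acetonitrile.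

How often such an estimate holds was counted on some computed cases of the class; for further cases it may hold less often.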